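Two ketenes join into a four-membered ring with two carbonyl groups. One ketene is the same in both reactions: `C[C:8](F)=[C:4]=O`, which carries a methyl group and a fluorine on C8, next to its central carbon C4. The other is `O=[C:3]=[CH:1]Br` in the bromo member and `C[CH:1]=[C:3]=O` in the methyl member. The varied group sits on C1, an atom that gains a bond; next to it stands C3, the central carbon of that ketene. The bonds that form are C1-C4 and C3-C8.

From the structures one would expect the central carbon of a ketene to be the electrophilic site and the terminal carbon the nucleophilic one. The forecaster reasoned that bromine on C1 would withdraw electrons and make C3 a stronger electrophile toward the other ketene. A methyl group on C1 was expected to donate electrons and to leave C3 a weaker electrophile. Fluorine on C8 was thought to reduce the nucleophilicity of that carbon. The forecaster argued that a stronger acceptor in the varied ketene would then serve the reaction best. The forecaster concluded that the bromo member should have the lower barrier, and it guessed a value for the gap.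

Barriers are counted from the separated molecules; unless something else is named they are given in electronic energy, in the gas phase, at ωB97M-V/def2-TZVP//B3LYP-D3(BJ)/def2-SVP. As to the order of the two members, the blind forecast that the bromo member would have the lower barrier does not hold: the barrier in electronic energy above the separated molecules at ωB97M-V/def2-TZVP//B3LYP-D3(BJ)/def2-SVP in the gas phase for the methyl member, 6.3 kcal/mol, is lower than that for the bromo member, 9.3 kcal/mol. The blind forecast of 3.0 kcal/mol for the gap by which the bromo member would lie below the other, both barriers taken in electronic energy above the separated molecules at ωB97M-V/def2-TZVP//B3LYP-D3(BJ)/def2-SVP in the gas phase, came out 6.0 kcal/mol too large. In the calculation, the barrier in electronic energy above the separated molecules at ωB97M-V/def2-TZVP//B3LYP-D3(BJ)/def2-SVP in the gas phase of the methyl member lies 3.0 kcal/mol below that of the bromo member.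

Next come the two transition states, taken bond by bond. By bond order is meant the Wiberg bond order in the IAO basis, at B3LYP-D3(BJ)/def2-SVP. The varied group sits on C1, and the question goes to the bond at that atom: the share of its change in bond order that C1-C4 has made at the transition state of the methyl member, 84%, is larger than that at the transition state of the bromo member, 50%. The other forming bond has C3 at one end, next to the varied group: the share of its change in bond order that C3-C8 has made at the transition state of the methyl member, 20%, is larger than that at the transition state of the bromo member, 5%. Within each member the two bonds can be set side by side: at the transition state of the bromo member, C1-C4 is further along than C3-C8, and at the transition state of the methyl member, C3-C8 is less advanced than C1-C4. On how evenly the two bonds change, the synchronicity at the transition state of the methyl member, 0.39, is larger than that at the transition state of the bromo member, 0.17. Along the path, the transition state of the bromo member is early, and the transition state of the methyl member is central. The step ends in the ring in both members, and the reaction energy in electronic energy between the separate, relaxed molecules of the two sides at ωB97M-V/def2-TZVP//B3LYP-D3(BJ)/def2-SVP in the gas phase for the bromo member, -38.9 kcal/mol, and that for the methyl member, -38.8 kcal/mol, are about the same. The calculation also has a second pair of barriers: the barrier in electronic energy above the separated molecules at B3LYP-D3(BJ)/def2-SVP in the gas phase for the bromo member, 4.2 kcal/mol, is higher than that for the methyl member, 1.6 kcal/mol. For the pair of forming bonds as a whole, the mean share of their change in bond order that the two forming bonds have made at the transition state of the bromo member, 27%, is smaller than that at the transition state of the methyl member, 52%.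

Does the mean share of bond change go along with the barrier here?

In this pair the lower barrier in electronic energy above the separated molecules at ωB97M-V/def2-TZVP//B3LYP-D3(BJ)/def2-SVP in the gas phase goes with the larger mean share of their change in bond order that the two forming bonds have made at the transition state.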